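`[Pd+:2](<-[OH:4][B-:1](O)(O)[c:6]1sccc1)([c:3]1c(nc(n1-c1cc(C)c2c(ccc(n2)O)c1)C)C)<-[P:5](c1ccccc1-c1ccccc1)(C(C)(C)C)C(C)(C)C`

The bond that forms and the bond that breaks both run through the thienyl carbon C6: `[Pd+:2](<-[OH:4][B-:1](O)(O)[c:6]1sccc1)([c:3]1c(nc(n1-c1cc(C)c2c(ccc(n2)O)c1)C)C)<-[P:5](c1ccccc1-c1ccccc1)(C(C)(C)C)C(C)(C)C>>[Pd:2](<-[P:5](C(C)(C)C)(C(C)(C)C)c1ccccc1-c1ccccc1)(<-[OH:4][B:1](O)O)([c:3]1n(c(nc1C)C)-c1cc2ccc(O)nc2c(c1)C)[c:6]1cccs1` C6 leaves B1 for Pd2. The step is the transmetalation of an aryl boronate to palladium. At the outset Pd2 holds the imidazolyl carbon C3, the phosphorus P5 and the hydroxyl oxygen O4 and bears a positive charge, while B1 holds O4, two further hydroxyl groups and the thienyl ring and bears a negative charge. In the end form boron is neutral, holds three oxygens, and stays attached to Pd2 through O4. The phosphine is biphenylyl di-tert-butylphosphine, bound through P5. The drawing leaves it out, but C6 bridges B1 and Pd2 from the start. The energies and geometries come from OrbMol v2, which is a neural network potential.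

The forecaster saw an internal ion pair, with positive palladium and negative boron linked by O4 and with C6 already leaning toward the metal in a compact four-membered ring of Pd2, O4, B1 and C6, and it judged that little reorganisation was needed. It took the electron-rich thienyl carbon on a four-coordinate borate for a strong donor that electrophilic palladium pulled away easily. It still charged the climb for the strained bridging geometry and for the strongly donating phosphine opposite C6, which weakened the developing bond, and it settled on a modest barrier. At the transition state it pictured the new bond to palladium nearly formed but still longer than a finished one, and the bond to boron clearly stretched. For the overall energy it counted the cancelling charges and the strong new palladium-carbon bond, reduced only in part by the weak hold of the boric acid through O4 and by crowding around the metal, and it concluded that the step was clearly exothermic.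

The potential approximates ωB97M-V/def2-TZVPD. The geometry comes first. Pd2-C6 moves from 2.35 Å through 2.15 Å at the top to 2.02 Å, and C6-B1 runs from 1.66 Å at the outset to 2.04 Å at the top. The guess for the forming bond at the saddle point, 2.23 Å, lay 0.08 Å too long, and for the breaking bond at the transition state the guess came to 1.86 Å, 0.18 Å too short. Around Pd2, C6 faces P5 and O4 faces C3 at the top. At the top the angle P5-Pd2-C6 is 163°, at the finish 164°, and at the top the angle C3-Pd2-C6 comes to 87°; it is 100° at the outset and 84° at the finish. At the outset Pd2-O4 is 2.13 Å, at the top 2.17 Å, and at the outset Pd2-P5 is 2.32 Å, at the top 2.37 Å, at the finish 2.43 Å. Pd2-C3 keeps the value 1.98 Å from start to end.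

Barriers start from the starting form, as gas-phase electronic energy. The step requires a climb of 8.4 kcal/mol to the saddle point. The path started from a single starting conformer. On the barrier the forecaster said 10.0 kcal/mol, which is 1.6 kcal/mol too high. The profile leaves 11.0 kcal/mol for the reverse step. The step ends 2.6 kcal/mol below its start. On the end minus the start the forecaster said -16.0 kcal/mol, which is 13.4 kcal/mol too low. Only this step of the coupling was computed, starting from the bound boronate.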